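`Fc1ccccc1/[CH:7]=[CH:5]/[CH2:8][N:2]=[N+:6]=[N-:4]`

The azide group stands on C8, a methylene carbon, bonded through N2, and its outer end is N4. Next to C8 stands C5, joined by a double bond to C7, and C7 carries the benzene ring with the fluorine on it. The step as drawn is `Fc1ccccc1/[CH:7]=[CH:5]/[CH2:8][N:2]=[N+:6]=[N-:4]>>Fc1ccccc1[C@H:7]([N:4]=[N+:6]=[N-:2])[CH:5]=[CH2:8]`.

The step drawn here, read from left to right, is a [3,3]-sigmatropic shift of an allylic azide (Winstein rearrangement).

Reading the two sides, N4-C7 forms and N2-C8 breaks. C8-C5 rises to a double bond, and C5-C7 drops to a single bond. C7 now holds the azide group and the ring, and C8 is the end of a new vinyl group.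

How high is the barrier to this shift? And what happens to that number when the kind of energy, the method or the surroundings change? Before any figure, energies are given in electronic energy at ωB97M-V/def2-TZVP//B3LYP-D3(BJ)/def2-SVP in the gas phase, unless something else is named, and a barrier is counted from the reactant at its lowest located minimum.

The saddle point stands at a 28.0 kcal/mol barrier in electronic energy above the reactant at its lowest located minimum at ωB97M-V/def2-TZVP//B3LYP-D3(BJ)/def2-SVP in the gas phase. Adding zero-point energy gives a 26.6 kcal/mol barrier in electronic energy with zero-point energy above the reactant at its lowest located minimum at ωB97M-V/def2-TZVP//B3LYP-D3(BJ)/def2-SVP in the gas phase. As a shift, going from electronic energy to electronic energy with zero-point energy at B3LYP-D3(BJ)/def2-SVP in the gas phase lowers the barrier, counted from the reactant at its lowest located minimum, by 1.4 kcal/mol. Enthalpy is the next kind, and the calculation places the saddle point at a 26.3 kcal/mol barrier in enthalpy above the reactant at its lowest located minimum at ωB97M-V/def2-TZVP//B3LYP-D3(BJ)/def2-SVP in the gas phase. As a shift, going from electronic energy to enthalpy at B3LYP-D3(BJ)/def2-SVP in the gas phase lowers the barrier, counted from the reactant at its lowest located minimum, by 1.7 kcal/mol.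

The free energy of activation is the free-energy gap between the reactant and the saddle point on the way to the product.

The calculation arrives at a 28.0 kcal/mol barrier in free energy (harmonic, 1 atm) above the reactant at its lowest located minimum at ωB97M-V/def2-TZVP//B3LYP-D3(BJ)/def2-SVP in the gas phase. The treatment of low modes brings a 27.4 kcal/mol barrier in free energy (low modes after Grimme, 1 atm) above the reactant at its lowest located minimum at ωB97M-V/def2-TZVP//B3LYP-D3(BJ)/def2-SVP in the gas phase. Changing the standard state brings a 28.0 kcal/mol barrier in free energy (harmonic, 1 M) above the reactant at its lowest located minimum at ωB97M-V/def2-TZVP//B3LYP-D3(BJ)/def2-SVP in the gas phase. With both changes, the step has a 27.4 kcal/mol barrier in free energy (low modes after Grimme, 1 M) above the reactant at its lowest located minimum at ωB97M-V/def2-TZVP//B3LYP-D3(BJ)/def2-SVP in the gas phase.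

Now keep the geometries and change only the method. With the saddle point and the minima on both sides kept as optimised at B3LYP-D3(BJ)/def2-SVP, the barrier in electronic energy above the reactant at its lowest located minimum in the gas phase comes to 25.3 kcal/mol at B3LYP-D3(BJ)/def2-SVP, 28.9 kcal/mol at M06-2X/6-31G(d), 29.1 kcal/mol at M06-2X/def2-TZVP, 29.4 kcal/mol at ωB97X-D/6-311+G(d,p) and 28.0 kcal/mol at ωB97M-V/def2-TZVP. Set against the method that made the geometries, in electronic energy in the gas phase, the change from B3LYP-D3(BJ)/def2-SVP to M06-2X/6-31G(d)//B3LYP-D3(BJ)/def2-SVP raises the barrier, counted from the reactant at its lowest located minimum, by 3.6 kcal/mol. With the bigger basis, in electronic energy in the gas phase, the change from B3LYP-D3(BJ)/def2-SVP to M06-2X/def2-TZVP//B3LYP-D3(BJ)/def2-SVP raises the barrier, counted from the reactant at its lowest located minimum, by 3.8 kcal/mol. For the remaining comparison, in electronic energy in the gas phase, the change from B3LYP-D3(BJ)/def2-SVP to ωB97X-D/6-311+G(d,p)//B3LYP-D3(BJ)/def2-SVP raises the barrier, counted from the reactant at its lowest located minimum, by 4.1 kcal/mol.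

Solvent comes last, treated as a continuum. Going from the gas phase to a conductor-like polarizable continuum model of acetonitrile at B3LYP-D3(BJ)/def2-SVP, in electronic energy, lowers the barrier, counted from the reactant at its lowest located minimum, by 2.2 kcal/mol. With the second model of that solvent, going from the gas phase to the SMD (solvation model based on density) continuum model of acetonitrile at B3LYP-D3(BJ)/def2-SVP, in electronic energy, lowers the barrier, counted from the reactant at its lowest located minimum, by 2.2 kcal/mol. Turning to the other solvent, going from the gas phase to a conductor-like polarizable continuum model of toluene at B3LYP-D3(BJ)/def2-SVP, in electronic energy, lowers the barrier, counted from the reactant at its lowest located minimum, by 1.2 kcal/mol. With its second model, going from the gas phase to the SMD (solvation model based on density) continuum model of toluene at B3LYP-D3(BJ)/def2-SVP, in electronic energy, moves the barrier, counted from the reactant at its lowest located minimum, by 0.8 kcal/mol, which counts as about the same.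

The shift ends with a reaction energy in electronic energy between the minima at the two ends of the path at B3LYP-D3(BJ)/def2-SVP in the gas phase that comes to 4.3 kcal/mol. The same step shows a reaction energy in electronic energy between the minima at the two ends of the path at ωB97M-V/def2-TZVP//B3LYP-D3(BJ)/def2-SVP in the gas phase that comes to 2.3 kcal/mol.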